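Note to self, reading the drawing: `O=[S@:6]1[O:3][CH2:2][CH:5]=[CH:7][C@@H:8]1c1ccc(Br)cc1` carries a para-bromophenyl group and one hydrogen on C8, and its neighbour S6 carries an exocyclic oxygen beside the ring oxygen O3. The whole step as drawn is `O=[S@:6]1[O:3][CH2:2][CH:5]=[CH:7][C@@H:8]1c1ccc(Br)cc1>>O=[S:6]=[O:3].Brc1ccc(/[CH:8]=[CH:7]/[CH:5]=[CH2:2])cc1`. The step drawn here, read from left to right, is a retro-hetero-Diels-Alder loss of sulfur dioxide from a sultine to a diene.

The reactant is one six-membered ring; going round it, the atoms are S6, O3, C2, C5, C7 and C8, and C8 is bonded back to S6. C2 is a methylene between O3 and C5. C5 and C7 share the ring's double bond, and each bears one hydrogen. S6 bears three groups: the exocyclic oxygen, O3 and C8. Both S6 and C8 are drawn as stereocentres. The bromine and its benzene ring stand outside the bonds that change.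

Two bonds break, C8-S6 and C2-O3, and no bond forms between atoms that were unbonded in the reactant. The other changes sit in bonds already present. C8-C7 rises to a double bond. C5-C2 rises to a double bond. O3-S6 rises to a double bond. C7-C5 drops to a single bond. The right-hand side is two separate molecules: sulfur dioxide, with O3 as one of the two oxygens on S6, and an open-chain diene, with a terminal methylene at C2, the aryl group on C8 and the C7-C8 double bond drawn trans. Neither stereocentre remains. At the saddle point the reacting atoms form a ring of six atoms, and the transition state is exo.

Geometries from B3LYP-D3(BJ)/def2-SVP; on them electronic energies in the gas phase, barriers from the reactant at its lowest located minimum. From B3LYP-D3(BJ)/def2-SVP to B3LYP-D3(BJ)/def2-TZVP this step's barrier goes from 17.7 kcal/mol to 14.3 kcal/mol: by -3.4 kcal/mol. Its class, 78 steps computed alike, has a median of -4.6 kcal/mol for that change, with eight of ten from -5.3 kcal/mol to -3.2 kcal/mol: this step lies inside that span. In eight of ten or more of these steps the class's median, added to the barrier at B3LYP-D3(BJ)/def2-SVP, gave the barrier at B3LYP-D3(BJ)/def2-TZVP to within 1.4 kcal/mol: on a next step of the class computed alike allow for that much. Held against this step: the sum, 13.1 kcal/mol, lies 1.2 kcal/mol from the barrier at B3LYP-D3(BJ)/def2-TZVP, 14.3 kcal/mol: inside the allowance. B3LYP-D3(BJ)/def2-TZVP puts this step's barrier too low: on the same geometries ωB97M-V/def2-TZVP gives 25.9 kcal/mol.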